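Take a look at the groups around the reacting atoms in this step: `C[C:9]#[N+:7][N-:8]/[C:3](C)=[N:2]/c1ccc(C(F)(F)F)cc1>>C[c:9]1[n:7][n:8][c:3](C)[n:2]1-c1ccc(C(F)(F)F)cc1`.

As drawn, from left to right, this step is a ring closure of an N-imidoyl nitrile imine to a 4H-1,2,4-triazole.

What sits on C9? A methyl group, and C9 is tied to N7 by a triple bond. N7 carries a formal positive charge, and its neighbour N8 carries a formal negative one. Where does the chain run from N8? It runs to C3, which bears a second methyl group and a double bond to N2. And what sits on N2? A phenyl ring, with a trifluoromethyl group para to the nitrogen. That phenyl ring is the only ring in the reactant.

Which atoms are the ends of the new bond? They are C9, the carbon of the triple bond, and N2, the nitrogen of the double bond. C9-N2 forms, and it closes a five-membered ring. What becomes of the bonds in between? C9-N7 is a triple bond in the reactant and a double bond in the product. N8-C3 rises to a double bond. C3-N2 drops to a single bond. The formal charges on N7 and N8 are gone in the product, and N2 ends up with three single bonds: to C9, to C3 and to the phenyl ring.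

One level serves throughout, B3LYP-D3(BJ)/def2-SVP, and the energies are electronic; each barrier stands above the reactant at its lowest located minimum; the structures are the gas-phase ones throughout, and a solvent model is laid on them in single-point calculations.

This step has a barrier of 5.5 kcal/mol in the gas phase and one of 5.9 kcal/mol in a conductor-like polarizable continuum model of toluene, a shift of +0.4 kcal/mol with the change of medium.

Taking the 44 counted steps of the class together, the same change of medium shifts the barrier by +0.5 kcal/mol in the median, and by +0.2 kcal/mol to +0.8 kcal/mol in eight of ten; this step, itself counted, lies within that span.

For a further step that belongs to this class, to get the barrier in the conductor-like model of toluene, add 0.5 kcal/mol to the one in the gas phase; the margin that goes with the estimate is 0.3 kcal/mol, the farthest that the span runs from its median; the margin tells how well the one medium's barrier can stand in for the other's, nothing on the continuum model's accuracy; with 0.3 kcal/mol of margin on 0.5 kcal/mol, eight cases of ten share the sign of the shift, while its size runs from +0.2 kcal/mol to +0.8 kcal/mol.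

With this step's own numbers the rule reads 5.5 kcal/mol plus 0.5 kcal/mol, or 6.0 kcal/mol, beside 5.9 kcal/mol computed in the conductor-like model of toluene; the two lie 0.1 kcal/mol apart, inside the margin; without the 0.5 kcal/mol of the rule the gap is 0.4 kcal/mol.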